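Let us begin at the reactant end of the path, before any bond has started to change. Here is the reaction as drawn, with its reacting atoms labelled: `C[C:4](/[CH:7]=[N:1]/c1cccc([N+](=O)[O-])c1)=[N+:3]=[N-:9]>>C[c:4]1[cH:7][n:1](-c2cccc([N+](=O)[O-])c2)[n:9][n:3]1`. As drawn, from left to right, this step is a ring closure of an alpha-diazoimine to a 1,2,3-triazole.

What do you have in front of you in `C[C:4](/[CH:7]=[N:1]/c1cccc([N+](=O)[O-])c1)=[N+:3]=[N-:9]`? Read the reacting part as an open chain of five atoms: N9, N3, C4, C7, N1. N9 is the terminal nitrogen of the diazo group, and as drawn it carries the formal negative charge. N3, its neighbour, carries the formal positive charge and is doubly bonded to C4.

What sits on these atoms? C4 is the diazo carbon, and besides N3 and C7 it bears a methyl group. C7 bears one hydrogen and is doubly bonded to N1: that is the imine. N1 carries the aryl group, a phenyl ring with a nitro group in the meta position to N1. N9 and N3 bear no substituent at all.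

Now look at the other side of the arrow, `C[c:4]1[cH:7][n:1](-c2cccc([N+](=O)[O-])c2)[n:9][n:3]1`. Its triazole is a ring of five atoms, three of them nitrogen and two of them carbon. Walk round it and you meet C4, C7, N1, N9, N3, and then C4 again. Every group has stayed on its atom: the methyl group on C4, the hydrogen on C7, the nitrophenyl group on N1. N3 and N9 carry no formal charge as drawn.

Which bonds change, then? N1-N9 forms. It is the one new bond of the step, and it joins the two ends of the chain. No bond breaks. Write the triazole with localised double bonds and you can follow the rest: N1-C7 and N3-C4 each drop to a single bond, and C7-C4 rises to a double bond. N3-N9 is drawn as a double bond on both sides. That is the bookkeeping of the step: one chain, one new bond, one ring.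

How far a bond has come means the share that it has made of its change in Wiberg bond order between the path's two ends; energies are electronic, at B3LYP-D3(BJ)/def2-SVP, in the gas phase, counted from the minimum at the reactant end of the path. The barrier comes to 7.0 kcal/mol, the reaction energy to -19.2 kcal/mol. The saddle point has N1-N9 at 2.27 Å (bond order 0.30). There the forming bond has come 20% of its way; in its class, 54 steps computed alike, the median is 20% and eight of ten lie between 16% and 23%: this step lies inside that span. Cut in two at their median reaction energy, -22.4 kcal/mol, these steps part so: the more downhill half has its saddle points at a median of 19%, the other half at 21%: in this class the bonds have come less far at the saddle points of the more downhill steps; this step is of the less downhill half. From class to class: of the 87 classes computed alike, the third whose median reaction energies are the most downhill (-107.9 kcal/mol to -31.5 kcal/mol) has its classes' saddle points at a median of 27%, the middle third 39%, the third at the uphill end (-9.5 kcal/mol to +39.7 kcal/mol) 51%; this step's class, at -22.4 kcal/mol, is of the middle third; for related steps textbooks know this direction, the more downhill the earlier the saddle point, as the Hammond postulate. In this step's class the bonds have come within 4 points of the class's median in eight of ten or more of the steps: so much to allow for on a next step of the class; less far the more downhill that next step is.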